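Notes for later on this step. Groups first, on the labelled drawing `C[C:3]([CH:8]=[CH2:9])=[CH2:6].CC/[CH:1]=[N:4]/C>>CC[C@@H:1]1[CH2:6][C:3](C)=[CH:8][CH2:9][N:4]1C`. C1 is the imine carbon, and it bears an ethyl group and one hydrogen. N4 is double-bonded to C1 and bears a methyl group. On the other partner, C3 bears a methyl group and stands next to the terminal methylene C6, while C8 bears one hydrogen and stands next to the terminal methylene C9.

As drawn, from left to right, this step is a hetero-Diels-Alder reaction of a diene with a heterodienophile.

Two bonds form: C6-C1 and C9-N4. C1-N4 drops to a single bond. C6-C3 and C8-C9 each drop to a single bond, while C3-C8 rises to a double bond. The product is a six-membered ring that holds N4, with the ethyl group on C1 and the methyl group on C3.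

How high would the barrier be, going by the drawing alone? The forecaster reasoned that nothing activated the imine, with no withdrawing group on carbon or nitrogen and no acid around. The forecaster thought the methyl group on C3 would raise the diene's donor power only slightly. It reasoned that the lone pair and the methyl group on N4 would add repulsion in the forming C9-N4 bond. The forecaster expected a slow step from all this. For the energy of the whole step, the forecaster pictured two pi bonds traded for two sigma bonds and expected the step to run downhill. It thought the imine's pi bond would yield somewhat less than a carbon-carbon pi bond, and it expected the alkyl groups to trim the energy release slightly.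

Now the numbers. Unless the sentence names something else, read every energy as electronic energy at ωB97M-V/def2-TZVP on geometries from B3LYP-D3(BJ)/def2-SVP in the gas phase and every barrier as measured from the separated molecules. The transition state computed for this step is the endo one; the exo one lies lower in energy. The climb comes out as a 27.5 kcal/mol barrier above the separated molecules, in electronic energy at ωB97M-V/def2-TZVP//B3LYP-D3(BJ)/def2-SVP in the gas phase. The blind forecast of 31.0 kcal/mol for the barrier in electronic energy above the separated molecules at ωB97M-V/def2-TZVP//B3LYP-D3(BJ)/def2-SVP in the gas phase turned out 3.5 kcal/mol too high.

Next, the starting point of the count. The other zero is the complex of the two partners, and there the calculation has a 28.2 kcal/mol barrier above the complex of the two partners, in electronic energy at ωB97M-V/def2-TZVP//B3LYP-D3(BJ)/def2-SVP in the gas phase. Counted from the complex of the two partners the barrier in electronic energy at B3LYP-D3(BJ)/def2-SVP in the gas phase is 1.4 kcal/mol higher than counted from the separated molecules. The depth of the complex is no sharp number here: in a double-zeta basis close partners borrow each other's basis functions, and that lowers both the complex and the transition state by a few kcal/mol against the separated molecules.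

Next topic: the level of theory. Side by side, keeping the structures of the saddle point and of the minima on both sides as B3LYP-D3(BJ)/def2-SVP gave them, the barrier in electronic energy above the separated molecules in the gas phase is 21.5 kcal/mol at B3LYP-D3(BJ)/def2-SVP, 25.4 kcal/mol at B3LYP-D3(BJ)/def2-TZVP, 26.7 kcal/mol at M06-2X/def2-TZVP, 26.9 kcal/mol at ωB97X-D/6-311+G(d,p) and 27.5 kcal/mol at ωB97M-V/def2-TZVP. With the functional kept, in electronic energy in the gas phase, the change from B3LYP-D3(BJ)/def2-SVP to B3LYP-D3(BJ)/def2-TZVP//B3LYP-D3(BJ)/def2-SVP raises the barrier, counted from the separated molecules, by 3.9 kcal/mol. With the functional swapped as well, in electronic energy in the gas phase, the change from B3LYP-D3(BJ)/def2-SVP to M06-2X/def2-TZVP//B3LYP-D3(BJ)/def2-SVP raises the barrier, counted from the separated molecules, by 5.2 kcal/mol. One more swap of this kind: in electronic energy in the gas phase, the change from B3LYP-D3(BJ)/def2-SVP to ωB97X-D/6-311+G(d,p)//B3LYP-D3(BJ)/def2-SVP raises the barrier, counted from the separated molecules, by 5.4 kcal/mol.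

Solvent comes at the end of this list. Start with one continuum model: at B3LYP-D3(BJ)/def2-SVP, in electronic energy, a conductor-like polarizable continuum model of acetonitrile in place of the gas phase raises the barrier, counted from the separated molecules, by 1.4 kcal/mol. The same solvent under its other model: at B3LYP-D3(BJ)/def2-SVP, in electronic energy, the SMD (solvation model based on density) continuum model of acetonitrile in place of the gas phase moves the barrier, counted from the separated molecules, by 0.8 kcal/mol: the two values count as about the same. The second solvent: at B3LYP-D3(BJ)/def2-SVP, in electronic energy, a conductor-like polarizable continuum model of toluene in place of the gas phase moves the barrier, counted from the separated molecules, by 0.8 kcal/mol: the two values count as about the same. And its other model: at B3LYP-D3(BJ)/def2-SVP, in electronic energy, the SMD (solvation model based on density) continuum model of toluene in place of the gas phase moves the barrier, counted from the separated molecules, by 0.6 kcal/mol: the two values count as about the same.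

Where does the step lead? The path closes with a reaction energy of -31.6 kcal/mol between the minima at the two ends of the path, in electronic energy at ωB97M-V/def2-TZVP//B3LYP-D3(BJ)/def2-SVP in the gas phase. The geometry's own level has a reaction energy of -31.2 kcal/mol between the minima at the two ends of the path, in electronic energy at B3LYP-D3(BJ)/def2-SVP in the gas phase. The calculation also shows a reaction energy of -32.3 kcal/mol between the separate, relaxed molecules of the two sides, in electronic energy at ωB97M-V/def2-TZVP//B3LYP-D3(BJ)/def2-SVP in the gas phase. The blind forecast of -32.0 kcal/mol for the reaction energy in electronic energy between the separate, relaxed molecules of the two sides at ωB97M-V/def2-TZVP//B3LYP-D3(BJ)/def2-SVP in the gas phase turned out 0.3 kcal/mol too high, which counts as a hit.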